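What sits on the reacting atoms as drawn? One partner is the cyclic nitrone `C[C:5]1=[N+:9]([O-:2])CCC1`: a five-membered ring in which C5 carries a methyl group and a double bond to N9, and N9 also bears O2. The other partner is the terminal alkyne `c1coc(C[C:8]#[CH:3])n1`. Its C3 at the open end carries only hydrogen, and its C8 carries a methylene group that leads to an oxazole ring.

Which atoms can pair up? The nitrone offers C5 and O2 as its ends, the alkyne offers C8 and C3, and two orientations exist. In the substituted carbon at carbon path, `C[C:5]1=[N+:9]([O-:2])CCC1.c1coc(C[C:8]#[CH:3])n1>>C[C@@:5]12CCC[N:9]1[O:2][CH:3]=[C:8]2Cc1ncco1`, C5-C8 forms and O2-C3 forms. In the substituted carbon at oxygen path, `C[C:5]1=[N+:9]([O-:2])CCC1.c1coc(C[C:8]#[CH:3])n1>>C[C@:5]12CCC[N:9]1[O:2][C:8](Cc1ncco1)=[CH:3]2`, C5-C3 forms and O2-C8 forms. On both sides of the fork C5-N9 drops to a single bond and the triple bond between C3 and C8 drops to a double bond. On each path the reacting atoms form a ring of five atoms at the transition state.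

What could be said from the structures alone? The forecaster reasoned that bonding C5 to C8 would bring the methyl group and the oxazolylmethyl arm together at the transition state. It reasoned that pairing C5 with C3 would keep that forming bond clear of the arm, and that the small O2 would tolerate a substituted partner. The forecaster thought that the oxazole would act only as an alkyl-type substituent behind its methylene spacer. The forecaster argued that the filled orbital of the nitrone would be largest on C5 (a mistake, since in a nitrone it is largest on the oxygen) and that the empty orbital of the alkyne would have its larger lobe on C3. The forecaster expected that the substituted carbon at oxygen path would have the lower barrier.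

Unless something else is named, an energy here is an electronic energy at ωB97M-V/def2-TZVP on geometries from B3LYP-D3(BJ)/def2-SVP in the gas phase and a barrier is counted from the separated molecules. The barriers: the blind forecast that the substituted carbon at oxygen path would have the lower barrier does not hold: the barrier in electronic energy above the separated molecules at ωB97M-V/def2-TZVP//B3LYP-D3(BJ)/def2-SVP in the gas phase on the substituted carbon at oxygen path, 11.6 kcal/mol, and that on the substituted carbon at carbon path, 12.4 kcal/mol, are about the same.

How wide is that gap, stated on its own? The barrier in electronic energy above the separated molecules at ωB97M-V/def2-TZVP//B3LYP-D3(BJ)/def2-SVP in the gas phase of the substituted carbon at carbon path and that of the substituted carbon at oxygen path lie 0.8 kcal/mol apart, which counts as about the same. Does that gap allow a ranking? The substituted carbon at oxygen path and the substituted carbon at carbon path lie too close to name a winner.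

A sceptic next asks what each transition state looks like, and that needs its terms defined. By bond order is meant the Wiberg bond order in the IAO basis, by charge the IAO charge, at B3LYP-D3(BJ)/def2-SVP. How far along the way to product do the two structures stand? The transition state is early in both paths. Do they differ in their forming bonds? The two paths are about the same in the mean share of their change in bond order that the two forming bonds have made, the charge on C5 and the synchronicity, all at the transition state. And are the two new bonds in balance where C5 meets C8? At the transition state of the substituted carbon at carbon path, O2-C3 and C5-C8 are about equally far along.

Where can a difference between the saddle points still be looked for? The nitrone oxygen is one place: O2 carries a charge of -0.42 e on O2 at the transition state of the substituted carbon at carbon path, beside a charge of -0.44 e on O2 at the transition state of the substituted carbon at oxygen path. The alkyne carbons are the other place. The calculation places a charge of -0.14 e on C8 at the transition state of the substituted carbon at carbon path and a charge of -0.14 e on C3. The other orientation brings a charge of -0.28 e on C3 at the transition state of the substituted carbon at oxygen path and a charge of 0.03 e on C8.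

What about the two products? The reaction energy in electronic energy between the separate, relaxed molecules of the two sides at ωB97M-V/def2-TZVP//B3LYP-D3(BJ)/def2-SVP in the gas phase on the substituted carbon at carbon path, -48.8 kcal/mol, is higher than that on the substituted carbon at oxygen path, -50.4 kcal/mol. And what does the level that supplied the geometries give for the two barriers? The barrier in electronic energy above the separated molecules at B3LYP-D3(BJ)/def2-SVP in the gas phase on the substituted carbon at carbon path, 7.3 kcal/mol, is higher than that on the substituted carbon at oxygen path, 6.2 kcal/mol.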